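`COC(=O)c1ccc([C@@H:1]2[CH:2]=[CH:6][CH2:7][S@:3](=O)[O:9]2)cc1`

The bonds to be made and broken, C7-S3, C1-O9, C7-C6, C2-C1, O9-S3 and C6-C2, all lie in one ring of the reactant in `COC(=O)c1ccc([C@@H:1]2[CH:2]=[CH:6][CH2:7][S@:3](=O)[O:9]2)cc1>>COC(=O)c1ccc(/[CH:1]=[CH:2]\[CH:6]=[CH2:7])cc1.O=[S:3]=[O:9]`. As drawn, from left to right, this step is a retro-hetero-Diels-Alder loss of sulfur dioxide from a sultine to a diene. The ring of the reactant is six-membered and runs through C1, C2, C6, C7, S3 and O9. C1 bears one hydrogen and a benzene ring, and that benzene ring carries a methyl ester group para to C1. C1 is also bonded to O9 and to C2. C2 and C6 each bear one hydrogen and share the one carbon-carbon double bond of the ring. C7 is a methylene group between C6 and S3. S3 is bonded to C7 and to O9, and it also carries an exocyclic oxygen, drawn doubly bonded to sulfur on both sides of the arrow. C1 and S3 are both stereocentres as drawn. Two bonds break: C7-S3 and C1-O9. C7-C6 rises to a double bond, C2-C1 rises to a double bond, and C6-C2 drops to a single bond. O9-S3 rises to a double bond. The organic product is an open-chain diene in which C7 is now a terminal methylene group, and the benzene ring on C1 and the atom C6 stand cis across C2-C1. The other product is sulfur dioxide, in which S3 bears O9 and the exocyclic oxygen. The transition state of this step is exo, and its reacting atoms form a ring of six atoms. Counted from the reactant at its lowest located minimum: electronic energies, gas phase, geometries from B3LYP-D3(BJ)/def2-SVP throughout. The barrier of this step: 20.7 kcal/mol at B3LYP-D3(BJ)/def2-SVP; 16.6 kcal/mol at B3LYP-D3(BJ)/def2-TZVP; the move, -4.1 kcal/mol. Of its class 78 steps are computed alike: for them that move has a median of -4.6 kcal/mol, and eight of ten lie between -5.3 kcal/mol and -3.2 kcal/mol: this step lies inside that span. A next step of this class computed alike: its barrier at B3LYP-D3(BJ)/def2-SVP plus the class's median, give or take 1.4 kcal/mol, is what to expect at B3LYP-D3(BJ)/def2-TZVP: it held in eight of ten or more of these steps. Held against this step: the sum, 16.1 kcal/mol, lies 0.5 kcal/mol from the barrier at B3LYP-D3(BJ)/def2-TZVP, 16.6 kcal/mol: inside the allowance. On the same geometries the more reliable ωB97M-V/def2-TZVP gives this step a barrier of 27.1 kcal/mol.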